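The forecaster saw the two drawn structures, the list of bonds that change, and the method that would be applied. It saw no energy, no distance and no bond order. The reactant is `[H]/N=C(/C=O)NC`, written with labels as `[H]/[N:1]=[C:5](/C=O)[NH:9][CH3:8]`. An imine nitrogen N1 is doubly bonded to C5. That carbon also carries a formyl group and the amine nitrogen N9, and N9 carries the methyl carbon C8. In the product `[CH2+:8][NH:9][C:5]([NH2:1])=C[O-]` the former H8 sits on N1. C8 is drawn as a cationic methylene end, and the former formyl oxygen is drawn with a negative charge. Reading one drawing against the other, C8-H8 breaks and N1-H8 forms, and the step is an intramolecular transfer of one hydrogen from carbon to nitrogen.

From this alone the forecaster reasoned toward four quantities. The forecaster judged the methyl carbon to be a poor source of hydrogen, and it thought that only the lone pair on the neighbouring nitrogen could help as the carbon became electron-deficient. The forecaster pictured the product as separated charges joined through the conjugated frame, and it concluded that the step should cost a great deal of energy. It reasoned further that a hydrogen passing from carbon to nitrogen within a cyclic arrangement would have to give up bonding to both partners at once. Both considerations were expected to add to the barrier. For the geometry, the forecaster argued that a transfer of this energetic kind should have a saddle point like the product. The bond from carbon to the hydrogen was therefore expected to be well stretched, and the bond from nitrogen to the hydrogen was expected to be already fairly short. The forecaster concluded that the transition state would be late.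

The geometry can be taken up first, starting with the bond that is given up. At the start of the computed path the methyl group has C8-H8 at 1.11 Å at the reactant end of the path. The optimised saddle point has C8-H8 at 1.52 Å at the transition state. For this distance, the forecast of 1.40 Å for C8-H8 came out 0.12 Å too short, which counts as a hit. The bond on the nitrogen side is the other coordinate of the transfer. The same saddle-point structure shows N1-H8 at 1.34 Å, and the hydrogen settles with N1-H8 at 1.02 Å at the product end of the path. The blind forecast of 1.25 Å for N1-H8 at the transition state came out 0.09 Å too short, which counts as a hit.

Distances of two unlike bonds are awkward to set against each other, and bond orders give a common scale. As a matter of convention, the charges are IAO charges and the bond orders are of Wiberg's kind, in the IAO basis, at B3LYP-D3(BJ)/def2-SVP. On that scale the calculation finds C8-H8 with a bond order of 0.45 at the transition state and N1-H8 with a bond order of 0.49. Expressed as progress, on average the two forming and breaking bonds stand at 53% of their change in bond order. As to the course of the transfer, the path runs in one stage, and along the path C8-H8 and N1-H8 change together. Two bonds of the frame can be read at the same point, where the analysis gives C8-N9 with a bond order of 1.18 at the transition state and C5-N1 with a bond order of 1.33. In the drawings C8-N9 is single on both sides, while C5-N1 and the formyl C=O drop to single bonds and the bond from C5 to the formyl carbon becomes double. Turning to where the saddle point lies along the path, the blind forecast that the transition state would be late does not hold: the saddle point is central.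

What remains is the energy. Throughout what follows, the level is ωB97M-V/def2-TZVP//B3LYP-D3(BJ)/def2-SVP in the gas phase and the energies are given in electronic energy, unless something else is named; a barrier is counted from the minimum at the reactant end of the path. Between its two end points the step has a reaction energy in electronic energy between the minima at the two ends of the path at ωB97M-V/def2-TZVP//B3LYP-D3(BJ)/def2-SVP in the gas phase that comes to 27.6 kcal/mol. The climb to the saddle point comes out as a barrier of 58.7 kcal/mol in electronic energy above the minimum at the reactant end of the path at ωB97M-V/def2-TZVP//B3LYP-D3(BJ)/def2-SVP in the gas phase. On this last item, the blind forecast of 60.0 kcal/mol for the barrier in electronic energy above the minimum at the reactant end of the path at ωB97M-V/def2-TZVP//B3LYP-D3(BJ)/def2-SVP in the gas phase came out 1.3 kcal/mol too high, which counts as a hit.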